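`CCOC(=O)[C@H:2]([CH:7]=[CH2:4])[O:9][C:3]#[N:5]`

What bonds change in this step, and how high is its barrier?

Start with what sits on the reacting atoms as drawn: C2 carries an ethyl ester group, one hydrogen, the vinyl group made of C7 and C4, and the oxygen O9, and O9 carries the cyano group made of C3 and N5: `CCOC(=O)[C@H:2]([CH:7]=[CH2:4])[O:9][C:3]#[N:5]>>CCOC(=O)/[CH:2]=[CH:7]\[CH2:4][N:5]=[C:3]=[O:9]`.

As drawn, from left to right, this step is a [3,3]-sigmatropic rearrangement of an allylic cyanate or thiocyanate to an isocyanate or isothiocyanate.

Let us take the reactant slowly. It is an ethyl ester, and C2, the carbon next to the ester carbonyl, is a stereocentre as drawn. The reacting atoms make an open chain: C4 is a terminal methylene, double-bonded to C7; C7 bears one hydrogen and is joined to C2; C2 holds O9; O9 holds C3; and C3 is triple-bonded to the terminal nitrogen N5. The two ends of that chain, C4 and N5, are the atoms that become joined.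

One bond forms and one breaks: N5-C4 forms, and O9-C2 breaks. Four further bonds change their order in the same step. C3-O9 rises to a double bond, and C2-C7 rises to a double bond. N5-C3 drops from a triple to a double bond, and C7-C4 drops to a single bond. At the saddle point the reacting atoms form a ring of six atoms.

In the product, C4 is a methylene bearing the nitrogen, and C3 stands between N5 and O9 in the new isocyanate group. C2 keeps its hydrogen and its ester group but is a stereocentre no longer, and the new double bond to C7 is drawn with the ester group and C4 on the same side.

Counted from the reactant at its lowest located minimum: electronic energies, gas phase, geometries from B3LYP-D3(BJ)/def2-SVP throughout.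

The barrier of this step: 12.6 kcal/mol at B3LYP-D3(BJ)/def2-SVP; 18.4 kcal/mol at ωB97M-V/def2-TZVP; the move, +5.8 kcal/mol.

For that change the class's median is +5.1 kcal/mol over 165 steps computed alike; eight of ten lie between +4.1 kcal/mol and +6.9 kcal/mol; this step lies inside that span.

For a next step of this class computed alike: add the class's median to the barrier at B3LYP-D3(BJ)/def2-SVP and allow for 1.8 kcal/mol: so near the sum came to the barrier at ωB97M-V/def2-TZVP in eight of ten or more of these steps.

Tried on this step: 17.7 kcal/mol expected, 18.4 kcal/mol found at ωB97M-V/def2-TZVP: off by 0.7 kcal/mol, inside the allowance.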